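`CC(C)(C1CCCC1)[CH:8]=[O+:3][BH3-:4]`

The bonds to be made and broken, H4-C8 and B4-H4, stand in this reaction: `CC(C)(C1CCCC1)[CH:8]=[O+:3][BH3-:4]>>CC(C)(C1CCCC1)[CH2:8][O:3][BH2:4]`. The step drawn here, read from left to right, is a hydride shift from boron to carbon in the Lewis adduct of a borane and a carbonyl compound. In the reactant, C8 is the carbonyl carbon of an aldehyde. It carries one hydrogen of its own and a double bond to O3. O3 bears a formal positive charge and is bonded to B4, which bears a formal negative charge and holds three hydrogens, H4 among them. C8 is also bonded to a carbon that carries two methyl groups and a cyclopentyl ring of five carbons. In the step, B4-H4 breaks and H4-C8 forms, and C8-O3 drops to a single bond. The product carries no formal charges. Its C8 is a methylene carbon with two hydrogens, the former H4 one of them, and is singly bonded to O3. O3 in turn links this carbon to B4, a neutral boron with two hydrogens. The geometries are those optimised in the gas phase, and a solvent model enters by single-point energies on them; the barriers told here are electronic energies, all at B3LYP-D3(BJ)/def2-SVP; each barrier stands above the reactant at its lowest located minimum. This step's barrier is 19.2 kcal/mol in a conductor-like polarizable continuum model of acetonitrile and 19.7 kcal/mol in the SMD (solvation model based on density) continuum model of acetonitrile, a shift of +0.5 kcal/mol with the change of model. Among the steps counted for the class, 257 in all, this change of model moves the barrier by +0.6 kcal/mol in the median; +0.3 kcal/mol to +0.8 kcal/mol covers eight of ten steps; this step, itself counted, lies within that span. If a further step of this class is in question, to get the barrier in the SMD model of acetonitrile, add 0.6 kcal/mol to the one in the conductor-like model of acetonitrile, plus or minus 0.3 kcal/mol (so far does the span reach from its median); the margin is on the shift alone, not on how true either model is. This step's barrier by the rule is 19.2 kcal/mol plus 0.6 kcal/mol, which is 19.8 kcal/mol, while the SMD model of acetonitrile gives 19.7 kcal/mol, a distance of 0.1 kcal/mol, inside the margin; with nothing added the gap would be 0.5 kcal/mol.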